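Look at the two molecules as a forecaster would, with nothing but the drawings in hand. The forecaster thought at once of a ring closure in which the nitrogen-oxygen double bond adds across the two ends of the four-carbon chain of alternating double and single bonds. Let me name the players before we go on: partner A is `[CH2:9]=[CH:4]/[CH:3]=[CH:5]/C`, which bears C3, C4, C5 and C9, and partner B is `C[N:6]=[O:7]`, which bears N6 and O7. As drawn, C5-N6 forms and C9-O7 forms, and the product `C[C@@H]1C=CCON1C` is a six-membered ring that holds one nitrogen and one oxygen side by side.

How high would the climb be? The forecaster reasoned that the nitrogen-oxygen double bond is weak and that its empty orbital lies low. It expected a quick reaction on those grounds. The forecaster argued that two pi bonds, one of them weak, would be traded for two strong sigma bonds, so the step should release much energy. From that it inferred that the transition state should come early, with the forming bonds still long.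

And the two new bonds, would they be alike? The forecaster thought that nitrogen carries the larger orbital coefficient, so the bond to nitrogen should be the shorter of the two. It reasoned that the methyl group on C5 would hamper that end somewhat, while the methylene end C9 would be free. The forecaster concluded that these two effects would pull against each other, so the difference between the two lengths should be moderate.

Now to what the calculation has to say, and you start with geometry. The reacting atoms form a ring of six atoms at the saddle point, in the exo arrangement, and the optimised structure has a single imaginary frequency of 368i cm-1. What is the distance at the nitrogen end? There you find C5-N6 measuring 1.95 Å at the transition state. On that distance, the forecast of 2.10 Å for C5-N6 was 0.15 Å too long, which counts as a hit. Move to the oxygen end, where the structure shows C9-O7 measuring 2.22 Å. The forecast of 2.30 Å for C9-O7 was 0.08 Å too long, which counts as a hit. For scale, the finished ring has C5-N6 measuring 1.47 Å at the product end of the path and C9-O7 measuring 1.42 Å.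

How far have the bonds come by then? A word on conventions: bond orders are Wiberg bond orders in the IAO basis and charges are IAO charges, at B3LYP-D3(BJ)/def2-SVP. By that count, C5-N6 has made 48% of its change in bond order at the transition state, and C9-O7 has made 31% of its change in bond order. You can also note that on average the two forming bonds stand at 40% of their change in bond order. The charge moves as well: partner A has given up 0.16 e of charge at the transition state. Where on the path does the saddle point lie? The blind forecast that the transition state would be early holds: the transition state is early.

That leaves the energy, which you need a convention for too: barriers are counted from the separated molecules; unless something else is named they are given in electronic energy, in the gas phase, at ωB97M-V/def2-TZVP//B3LYP-D3(BJ)/def2-SVP. The whole change from the two partners to the ring comes with a reaction energy of -31.9 kcal/mol in electronic energy between the separate, relaxed molecules of the two sides at ωB97M-V/def2-TZVP//B3LYP-D3(BJ)/def2-SVP in the gas phase. The climb to the saddle point comes out as a barrier of 21.1 kcal/mol in electronic energy above the separated molecules at ωB97M-V/def2-TZVP//B3LYP-D3(BJ)/def2-SVP in the gas phase. As for the height, the blind forecast of 13.0 kcal/mol for the barrier in electronic energy above the separated molecules at ωB97M-V/def2-TZVP//B3LYP-D3(BJ)/def2-SVP in the gas phase was 8.1 kcal/mol too low.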